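What has to change in the bonds of `C[S@H+:7][Si-:4](c1ccncc1)c1ccncc1>>C[S:7][SiH:4](c1ccncc1)c1ccncc1`, and what does each side look like?

Let us take it bond by bond: Si4-H7 has to be made and S7-H7 has to be broken. As drawn, from left to right, this step is a shift of a hydrogen from sulfur to silicon in the Lewis adduct of a silylene with a single thiol molecule, the second half of the insertion into the S-H bond, computed in the gas phase.

Start on the left. This molecule bears a formal plus charge on S7 and a formal minus charge on Si4, and the two cancel in the drawing. S7 has three bonds there: one to the methyl carbon, one to H7 and one to Si4. The drawing also marks S7 as a stereocentre. Si4 has three bonds as well: one to S7 and one to each of two pyridine rings. Each of those rings has six atoms, five carbons and one nitrogen. Each ring is joined to silicon through the carbon across the ring from its nitrogen. On this side, silicon bears no hydrogen.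

Now look at the right. The product is a neutral molecule, drawn with no formal charges and with no stereo mark. S7 has two bonds, one to the methyl carbon and one to Si4, and it has lost its hydrogen. Si4 has four bonds: one to S7, one to the former H7 and one to each ring carbon. H7 passes from S7 to Si4, and these two atoms are directly bonded to each other on both sides of the arrow.

The comparison is of electronic energies in the gas phase; each reaction energy is taken between the reactant and the product, each at its lowest located minimum; the geometries come from B3LYP-D3(BJ)/def2-SVP and stay the same at both levels. For this step the calculation gives a reaction energy of -45.7 kcal/mol at B3LYP-D3(BJ)/def2-SVP and of -48.0 kcal/mol at ωB97M-V/def2-TZVP: a shift of -2.3 kcal/mol. In this class, with 141 steps counted, the same change of level shifts the reaction energy by -1.7 kcal/mol in the median, by -2.5 kcal/mol to -0.9 kcal/mol in eight of ten; among those counted, this step lies inside that span. For a further step of this class, the estimate of the reaction energy at ωB97M-V/def2-TZVP is the value at B3LYP-D3(BJ)/def2-SVP less 1.7 kcal/mol, with a margin of 0.8 kcal/mol, that span's farthest reach from its median; the margin tells how well the one level can stand in for the other in this class, not how accurate either is. This step by the rule: -45.7 kcal/mol less 1.7 kcal/mol comes to -47.4 kcal/mol; at ωB97M-V/def2-TZVP the calculation gives -48.0 kcal/mol, 0.6 kcal/mol away, inside the margin; without the median shift the two values lie 2.3 kcal/mol apart.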